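Here is the step: `Fc1ccc(C[S:2][O:1][CH2:9][C:4]#[CH:3])cc1>>Fc1ccc(C[S@:2]([CH:3]=[C:4]=[CH2:9])=[O:1])cc1`. C3-S2 has to form and C9-O1 has to break. I read the rest off the two drawings. C4-C9 rises to a double bond. O1-S2 rises to a double bond. C3-C4 is drawn triple on the left and double on the right. S2 keeps its fluorinated benzyl group on both sides. On the right, C3, C4 and C9 form a chain with two adjacent double bonds. At the transition state, the reacting atoms S2, O1, C9, C4 and C3 form a ring of five atoms.

The step drawn here, read from left to right, is a [2,3]-sigmatropic rearrangement of a propargylic sulfenate to an allenyl sulfoxide.

Now the open questions. How high is the saddle point? Which kind of energy do I quote? How far does the number move as I change that kind? I need a convention before I write anything down. Unless something else is named, an energy here is an electronic energy at ωB97M-V/def2-TZVP on geometries from B3LYP-D3(BJ)/def2-SVP in the gas phase, and a barrier is counted from the reactant at its lowest located minimum.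

I start with the bare electronic energy. The calculation gives a barrier of 22.9 kcal/mol in electronic energy above the reactant at its lowest located minimum at ωB97M-V/def2-TZVP//B3LYP-D3(BJ)/def2-SVP in the gas phase. I add zero-point energy next, and I write down a barrier of 21.4 kcal/mol in electronic energy with zero-point energy above the reactant at its lowest located minimum at ωB97M-V/def2-TZVP//B3LYP-D3(BJ)/def2-SVP in the gas phase. Enthalpy is my next stop, with a barrier of 21.1 kcal/mol in enthalpy above the reactant at its lowest located minimum at ωB97M-V/def2-TZVP//B3LYP-D3(BJ)/def2-SVP in the gas phase. Then I go to free energy, where the computed saddle point stands at a barrier of 22.5 kcal/mol in free energy (harmonic, 1 atm) above the reactant at its lowest located minimum at ωB97M-V/def2-TZVP//B3LYP-D3(BJ)/def2-SVP in the gas phase. I change the treatment of the low modes, and I now have a barrier of 22.0 kcal/mol in free energy (low modes after Grimme, 1 atm) above the reactant at its lowest located minimum at ωB97M-V/def2-TZVP//B3LYP-D3(BJ)/def2-SVP in the gas phase.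

One choice remains. A standard state for a dissolved species fixes the reference concentration to which its free energy refers. I make that change for the harmonic treatment and get a barrier of 22.5 kcal/mol in free energy (harmonic, 1 M) above the reactant at its lowest located minimum at ωB97M-V/def2-TZVP//B3LYP-D3(BJ)/def2-SVP in the gas phase. I make it for the Grimme treatment and get a barrier of 22.0 kcal/mol in free energy (low modes after Grimme, 1 M) above the reactant at its lowest located minimum at ωB97M-V/def2-TZVP//B3LYP-D3(BJ)/def2-SVP in the gas phase.

That settles the saddle point, and I turn to where the step leads, the allenyl sulfoxide.

I note a reaction energy of 2.0 kcal/mol in electronic energy between the minima at the two ends of the path at B3LYP-D3(BJ)/def2-SVP in the gas phase.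

I end on a reaction energy of -4.9 kcal/mol in electronic energy between the minima at the two ends of the path at ωB97M-V/def2-TZVP//B3LYP-D3(BJ)/def2-SVP in the gas phase.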